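`C/[C:6](=[N:1]\CC#N)[O:7][c:2]1ccccc1`

Three groups sit on or next to the reacting atoms. C6 carries a methyl group, a double bond to N1 and a single bond to O7; O7 is joined to C2 of a phenyl ring; N1 carries a cyanomethyl group. The reaction as drawn is `C/[C:6](=[N:1]\CC#N)[O:7][c:2]1ccccc1>>C[C:6]([N:1](CC#N)[c:2]1ccccc1)=[O:7]`. As drawn, from left to right, this step is a Chapman rearrangement. The phenyl ring passes from O7 to N1: C2-N1 forms and C2-O7 breaks in the same step, while O7-C6 rises to a double bond and C6-N1 drops to a single bond. The methyl group stays on C6, and the cyanomethyl group stays on N1.

How high is the saddle point between these two minima? What number does "the barrier" stand for when one saddle point can be quoted in several kinds of energy, at several levels and in several media? Which way does each choice move it?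

What follows is electronic energy at ωB97M-V/def2-TZVP on geometries from B3LYP-D3(BJ)/def2-SVP in the gas phase wherever nothing else is named, with each barrier counted from the reactant at its lowest located minimum. The calculation finds a barrier of 44.3 kcal/mol in electronic energy above the reactant at its lowest located minimum at ωB97M-V/def2-TZVP//B3LYP-D3(BJ)/def2-SVP in the gas phase. Zero-point energy is the vibrational energy that a molecule retains even in its lowest quantum state. With this term, the step has a barrier of 42.4 kcal/mol in electronic energy with zero-point energy above the reactant at its lowest located minimum at ωB97M-V/def2-TZVP//B3LYP-D3(BJ)/def2-SVP in the gas phase. For enthalpy, the step shows a barrier of 42.4 kcal/mol in enthalpy above the reactant at its lowest located minimum at ωB97M-V/def2-TZVP//B3LYP-D3(BJ)/def2-SVP in the gas phase. Free energy comes next, with a barrier of 43.2 kcal/mol in free energy (harmonic, 1 atm) above the reactant at its lowest located minimum at ωB97M-V/def2-TZVP//B3LYP-D3(BJ)/def2-SVP in the gas phase. A change of standard state gives a barrier of 43.2 kcal/mol in free energy (harmonic, 1 M) above the reactant at its lowest located minimum at ωB97M-V/def2-TZVP//B3LYP-D3(BJ)/def2-SVP in the gas phase. With the low modes treated after Grimme, the step has a barrier of 42.6 kcal/mol in free energy (low modes after Grimme, 1 atm) above the reactant at its lowest located minimum at ωB97M-V/def2-TZVP//B3LYP-D3(BJ)/def2-SVP in the gas phase, and the other standard state gives a barrier of 42.6 kcal/mol in free energy (low modes after Grimme, 1 M) above the reactant at its lowest located minimum at ωB97M-V/def2-TZVP//B3LYP-D3(BJ)/def2-SVP in the gas phase.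

The same changes can be read at the level of the geometries. There, going from electronic energy to electronic energy with zero-point energy at B3LYP-D3(BJ)/def2-SVP in the gas phase lowers the barrier, counted from the reactant at its lowest located minimum, by 1.9 kcal/mol, and going from electronic energy to enthalpy at B3LYP-D3(BJ)/def2-SVP in the gas phase lowers the barrier, counted from the reactant at its lowest located minimum, by 1.9 kcal/mol. For the free energies, going from electronic energy to free energy (harmonic, 1 atm) at B3LYP-D3(BJ)/def2-SVP in the gas phase lowers the barrier, counted from the reactant at its lowest located minimum, by 1.1 kcal/mol, and going from electronic energy to free energy (low modes after Grimme, 1 atm) at B3LYP-D3(BJ)/def2-SVP in the gas phase lowers the barrier, counted from the reactant at its lowest located minimum, by 1.7 kcal/mol.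

What happens when the geometries stay and the level of theory changes? Keeping the structures of the saddle point and of the minima on both sides as B3LYP-D3(BJ)/def2-SVP gave them, the barrier in electronic energy above the reactant at its lowest located minimum in the gas phase is 42.6 kcal/mol at B3LYP-D3(BJ)/def2-SVP, 43.1 kcal/mol at B3LYP/6-31G(d), 47.7 kcal/mol at M06-2X/6-31G(d), 44.0 kcal/mol at ωB97X-D/6-311+G(d,p) and 44.3 kcal/mol at ωB97M-V/def2-TZVP. Each of these can be held against the level of the geometries. In the first comparison, set against B3LYP-D3(BJ)/def2-SVP, B3LYP/6-31G(d)//B3LYP-D3(BJ)/def2-SVP moves the barrier, counted from the reactant at its lowest located minimum, by 0.5 kcal/mol, which counts as about the same, both in electronic energy in the gas phase. In the second, set against B3LYP-D3(BJ)/def2-SVP, M06-2X/6-31G(d)//B3LYP-D3(BJ)/def2-SVP raises the barrier, counted from the reactant at its lowest located minimum, by 5.1 kcal/mol, both in electronic energy in the gas phase. In the third, set against B3LYP-D3(BJ)/def2-SVP, ωB97X-D/6-311+G(d,p)//B3LYP-D3(BJ)/def2-SVP raises the barrier, counted from the reactant at its lowest located minimum, by 1.4 kcal/mol, both in electronic energy in the gas phase.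

Two continuum solvents remain, each in two models. For the polar one, going from the gas phase to a conductor-like polarizable continuum model of acetonitrile at B3LYP-D3(BJ)/def2-SVP, in electronic energy, lowers the barrier, counted from the reactant at its lowest located minimum, by 1.1 kcal/mol, and going from the gas phase to the SMD (solvation model based on density) continuum model of acetonitrile at B3LYP-D3(BJ)/def2-SVP, in electronic energy, lowers the barrier, counted from the reactant at its lowest located minimum, by 1.7 kcal/mol. For the other solvent, going from the gas phase to a conductor-like polarizable continuum model of toluene at B3LYP-D3(BJ)/def2-SVP, in electronic energy, moves the barrier, counted from the reactant at its lowest located minimum, by 0.6 kcal/mol, which counts as about the same, and going from the gas phase to the SMD (solvation model based on density) continuum model of toluene at B3LYP-D3(BJ)/def2-SVP, in electronic energy, lowers the barrier, counted from the reactant at its lowest located minimum, by 1.3 kcal/mol.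

Where does the step lead? The path ends with a -17.6 kcal/mol reaction energy in electronic energy between the minima at the two ends of the path at B3LYP-D3(BJ)/def2-SVP in the gas phase. The step has a -15.0 kcal/mol reaction energy in electronic energy between the minima at the two ends of the path at ωB97M-V/def2-TZVP//B3LYP-D3(BJ)/def2-SVP in the gas phase.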